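What could the forecaster see? It had the drawn reaction and the list of the bonds that change, and it had no energy and no length to go on. The reaction as drawn is `COc1ccc([C@@H](C)[N@H+:5]([C@H](C)c2ccccc2)[C@:10](Oc2ccccc2)(OC(C)(C)C)[O-:2])cc1-c1ccc(C(F)(F)F)cc1.[O:3]=[c:4]1cccc[nH:11]1>>c1cc(C(F)(F)F)ccc1-c1c(ccc(c1)[C@H]([N:5]([C@H](C)c1ccccc1)[C@@:10]([OH:2])(OC(C)(C)C)Oc1ccccc1)C)OC.[OH:3][c:4]1[n:11]cccc1`.

What can be read off these structures? In the substrate, C10 bears O2, a phenoxy group and a tert-butoxy group, and it is bonded to N5. O2 carries a formal negative charge, and N5 carries a formal positive charge and H5. In the pyridone, N11 carries H11, and the ring carbon C4 carries O3. On the right, the former H11 stands on O2 and the former H5 on O3. O2-H11 and H5-O3 form, while N5-H5 and N11-H11 break. The step is a proton relay via 2-pyridone that turns a zwitterionic tetrahedral adduct into the neutral one.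

How high should the barrier be? The forecaster reasoned that the charge pair would lie high in energy in the gas phase. It reasoned that the alkoxide on C10 would be held only by its internal attraction to the neighbouring ammonium and by weak contacts to the pyridone. It expected neutralising these charges to keep the barrier down. The forecaster assumed that both protons would need little movement of the heavy atoms.

Where should the two protons stand at the transition state? The forecaster reasoned that the alkoxide would be by far the strongest base present and that the pyridone's proton on nitrogen would be fairly acidic. It expected H11 to move first and easily. The forecaster judged the neutral O3 to be a weak base until N11 had lost its proton, and it thought that H5 would move only as negative charge built on the pyridone. It therefore expected N11-H11 to be substantially stretched, with H5 closer to N5 than to O3.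

How high is the barrier in the calculation? OrbMol v2 (a neural network potential) gave energies and geometries. The scale is gas-phase electronic energy, from the reactant-side minimum; at the start of the path the molecules form one complex. This step has a barrier that comes to 6.6 kcal/mol. The blind forecast of 3.0 kcal/mol for the barrier proved 3.6 kcal/mol too low. A single arrangement and conformer of the partners was followed, and a lower one may exist.

What is the energy balance of the step? The calculation returns a reaction energy that comes to 0.2 kcal/mol between the path's two minima, the products lying together as one complex.

What happens to the two nitrogen-hydrogen bonds? The reactants show N5-H5 of length 1.04 Å at the reactant end and N11-H11 at 1.05 Å at the path's reactant end. The saddle point shows N5-H5 of length 1.22 Å at the transition state and N11-H11 at 1.57 Å at the transition state. The guess of 1.30 Å for N11-H11 lay 0.27 Å too short.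

How far has each bond changed at the transition state? GFN2-xTB yielded the Wiberg bond orders. On the two bonds to nitrogen, the computed structure shows a bond order of 0.50 for N5-H5 at the saddle point and a bond order of 0.17 for N11-H11. On the two bonds to hydrogen that form, the computed values are a bond order of 0.69 for O2-H11 and a bond order of 0.36 for H5-O3. Two carbon-oxygen bonds carry values as well, a bond order of 1.06 for C10-O2 and a bond order of 1.31 for O3-C4.

What remains is the pair of oxygen-hydrogen lengths. The products show O2-H11 measuring 0.99 Å at the product end of the path and H5-O3 at 0.99 Å at the end of the path. The transition state shows O2-H11 measuring 1.04 Å at the saddle point and H5-O3 at 1.30 Å in the transition state. The forecast of 1.40 Å for H5-O3 ended up 0.10 Å too long. The potential mimics ωB97M-V with def2-TZVPD. A fit to DFT on steps of this kind lowered the energy of the saddle point by three tenths of a kcal/mol. Zero-point energy is not part of the electronic energies, while a hydrogen moves in this step.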